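In `C1C[C:9]12C[O:7][CH2:5]2>>C1C[CH:9]1C[O+:7]=[CH-:5]`, C9-H5 has to form, and C5-H5 and C9-C5 have to break. The class of this step gathers steps that start from one molecule, drawn from two public data sets and recomputed at one level, in each of which, as here, a carbon-hydrogen bond forms, a carbon-carbon bond breaks, a carbon-hydrogen bond breaks and a carbon-oxygen single bond becomes a double bond. The class takes in which changing bonds share an atom and leaves out all else in a structure; in size the members go up to 10 non-hydrogen atoms. The reactant is a spiro compound in which C9 is the one carbon shared by a cyclopropane and an oxetane. The oxetane runs from C9 through an unlabelled methylene carbon to O7, then to C5 and back to C9. C5 is a second methylene carbon, bonded to O7 and C9, and H5 is one of its two hydrogens. C9 carries no hydrogen in the reactant: its four bonds go to the two other cyclopropane carbons, to the unlabelled methylene carbon and to C5. C9-C5 is a bond of the four-membered ring, and it breaks, which opens that ring. C5-H5 breaks and C9-H5 forms, the two bonds having H5 in common. O7-C5 rises to a double bond. In the product, C9 is a cyclopropane carbon that bears the former H5 and a methylene link to O7. O7 carries a formal positive charge, and C5 carries a formal negative charge and a single hydrogen. The two barriers told here count from the minimum at the reactant end of the path; in this class one molecule passes through the saddle point; all at B3LYP-D3(BJ)/def2-SVP in the gas phase, the geometries and harmonic frequencies too. The zero-point energy is the vibrational energy left at absolute zero; the saddle point's share less the starting point's is added to the electronic barrier. For this step the calculation gives 86.0 kcal/mol in electronic energy and 82.0 kcal/mol with zero-point energy: its correction is -4.0 kcal/mol. 199 steps of the class are counted: their median correction is -4.3 kcal/mol, and four of five run from -5.3 kcal/mol to -3.2 kcal/mol; this step's correction lies inside that range. To estimate a further step of this class, take 4.3 kcal/mol off its electronic barrier and expect to be within 1.1 kcal/mol, as for at least four in five counted steps. On this step the rule predicts 81.7 kcal/mol, the calculation finds 82.0 kcal/mol, 0.3 kcal/mol away, inside the margin.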